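`N[C:8](O/[CH:4]=[CH:6]/O)=[O:7]`

Which bonds have to be made and broken among C8, C4, C6 and O7 in `N[C:8](O/[CH:4]=[CH:6]/O)=[O:7]>>N[C:8]12O[CH:4]1[CH:6](O)[O:7]2`? This step is classed by the bonds that change in it: a carbon-carbon bond forms, a carbon-oxygen bond forms, a carbon-carbon double bond becomes a single bond and a carbon-oxygen double bond becomes a single bond; the other members are steps that start from one molecule, taken from a public data set and computed anew, that share this pattern. The sorting looks at the changing bonds and at which of them share an atom, at nothing beyond in the molecule; the members hold up to 9 non-hydrogen atoms. What do you have at the start? You have one molecule, a carbamate. C8 carries the amino group, the carbonyl oxygen O7 and an ester oxygen, and that ester oxygen leads on to C4. C4 bears one hydrogen and is double-bonded to C6, and C6 bears one hydrogen and a hydroxyl group. Now take the changes bond by bond. C8-C4 forms, a new bond from the carbamate carbon to the alkene carbon that holds the ester oxygen. C6-O7 forms, a new bond from the carbonyl oxygen to the alkene carbon that holds the hydroxyl group. C4-C6 drops to a single bond, and C8-O7 drops to a single bond. What do you get? You get the bicyclic molecule `N[C:8]12[O:7][CH:6](O)[CH:4]1O2`, in which a four-membered ring of C8, C4, C6 and O7 shares the C8-C4 bond with a three-membered ring closed through the ester oxygen. C8 now bears the amino group, the ester oxygen, O7 and C4, and O7 bridges C8 and C6. Geometries from B3LYP-D3(BJ)/def2-SVP; on them electronic energies in the gas phase, barriers from the minimum at the reactant end of the path. The barrier of this step: 71.1 kcal/mol at M06-2X/def2-TZVP; 69.5 kcal/mol at ωB97M-V/def2-TZVP; the move, -1.6 kcal/mol. That move has a median of -1.8 kcal/mol in its class (118 steps computed alike) and runs from -2.7 kcal/mol to -0.7 kcal/mol in eight of ten: this step lies inside that span. Take the barrier at M06-2X/def2-TZVP of a next step computed alike and add the median of its class; the barrier at ωB97M-V/def2-TZVP should lie within 1.1 kcal/mol of that: the sum lay that near in eight of ten or more of the steps counted. Left as it stands, this step's 71.1 kcal/mol at M06-2X/def2-TZVP lies 1.6 kcal/mol from its barrier at ωB97M-V/def2-TZVP; with the median added the sum reads 69.3 kcal/mol and misses by 0.2 kcal/mol: within the allowance. This step belongs to the 118 steps counted.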